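I start from the drawing: `Br[C:3]#[N+:4][O-:7].C[C:2](C)=[CH:9]c1ccncc1>>C[C:2]1(C)[C:3](Br)=[N:4][O:7][C@H:9]1c1ccncc1`. C3 carries a bromine and is bonded to N4. N4 bears the formal plus charge and O7 the formal minus charge. C2 carries two methyl groups. C9 carries one hydrogen and a pyridine ring. C2 and C9 share the double bond.

As drawn, from left to right, this step is a 1,3-dipolar cycloaddition of a nitrile oxide to an alkene.

I read off what has to change. Two bonds must form: C3-C2 and O7-C9. C2-C9 drops to a single bond, and C3-N4 drops from a triple to a double bond. The five-membered ring of the product holds C2, C3, N4, O7 and C9.

How high should the climb be? The forecaster reasoned that the bromine would make the dipole more reactive. It reasoned that the pyridyl group would help the dipole slightly. The forecaster assumed that a penalty would offset this help, with C3 and its bromine approaching the dimethyl carbon C2. It expected a barrier above that of a simple terminal alkene. The forecaster expected a negative reaction energy because two pi bonds would be traded for two sigma bonds. It thought that the lost conjugation between alkene and pyridyl ring would trim the gain.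

Now I need a convention. The setting, unless another is named: electronic energy, ωB97M-V/def2-TZVP//B3LYP-D3(BJ)/def2-SVP, the gas phase, with a barrier measured from the separated molecules.

The calculation gives a barrier of 12.8 kcal/mol at ωB97M-V/def2-TZVP//B3LYP-D3(BJ)/def2-SVP in the gas phase, in electronic energy, above the separated molecules. The blind forecast of 19.0 kcal/mol for the barrier in electronic energy above the separated molecules at ωB97M-V/def2-TZVP//B3LYP-D3(BJ)/def2-SVP in the gas phase came out 6.2 kcal/mol too high.

I go through the kinds of energy next. Zero-point energy is the vibrational energy that a molecule keeps even in its lowest state. With that term included, I have a barrier of 13.3 kcal/mol at ωB97M-V/def2-TZVP//B3LYP-D3(BJ)/def2-SVP in the gas phase, in electronic energy with zero-point energy, above the separated molecules. Enthalpy comes next, with a barrier of 12.6 kcal/mol at ωB97M-V/def2-TZVP//B3LYP-D3(BJ)/def2-SVP in the gas phase, in enthalpy, above the separated molecules. Free energy brings a barrier of 25.8 kcal/mol at ωB97M-V/def2-TZVP//B3LYP-D3(BJ)/def2-SVP in the gas phase, in free energy (harmonic, 1 atm), above the separated molecules. Treating the low modes differently brings a barrier of 25.9 kcal/mol at ωB97M-V/def2-TZVP//B3LYP-D3(BJ)/def2-SVP in the gas phase, in free energy (low modes after Grimme, 1 atm), above the separated molecules. I switch the standard state and note a barrier of 23.9 kcal/mol at ωB97M-V/def2-TZVP//B3LYP-D3(BJ)/def2-SVP in the gas phase, in free energy (harmonic, 1 M), above the separated molecules. With both choices made, I note a barrier of 24.0 kcal/mol at ωB97M-V/def2-TZVP//B3LYP-D3(BJ)/def2-SVP in the gas phase, in free energy (low modes after Grimme, 1 M), above the separated molecules.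

I keep the geometries and change the level. On the geometries optimised at B3LYP-D3(BJ)/def2-SVP, the saddle point's and those of the minima on both sides, the barrier in electronic energy above the separated molecules in the gas phase comes to 7.0 kcal/mol at B3LYP-D3(BJ)/def2-SVP, 14.1 kcal/mol at B3LYP/6-31G(d), 4.6 kcal/mol at B3LYP-D3(BJ)/6-31G(d), 15.1 kcal/mol at ωB97X-D/def2-TZVP and 12.8 kcal/mol at ωB97M-V/def2-TZVP.

I take the shifts one at a time. With B3LYP-D3(BJ)/def2-SVP as the reference, B3LYP/6-31G(d)//B3LYP-D3(BJ)/def2-SVP gives a barrier, counted from the separated molecules, that is 7.1 kcal/mol higher, in electronic energy in the gas phase. Next, with B3LYP-D3(BJ)/def2-SVP as the reference, B3LYP-D3(BJ)/6-31G(d)//B3LYP-D3(BJ)/def2-SVP gives a barrier, counted from the separated molecules, that is 2.4 kcal/mol lower, in electronic energy in the gas phase. And then, with B3LYP-D3(BJ)/def2-SVP as the reference, ωB97X-D/def2-TZVP//B3LYP-D3(BJ)/def2-SVP gives a barrier, counted from the separated molecules, that is 8.1 kcal/mol higher, in electronic energy in the gas phase.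

Solvent comes last. Toluene now: going from the gas phase to a conductor-like polarizable continuum model of toluene at B3LYP-D3(BJ)/def2-SVP, in electronic energy, moves the barrier, counted from the separated molecules, by 0.8 kcal/mol: the two values count as about the same. Then, going from the gas phase to the SMD (solvation model based on density) continuum model of toluene at B3LYP-D3(BJ)/def2-SVP, in electronic energy, raises the barrier, counted from the separated molecules, by 1.3 kcal/mol. Acetonitrile now: going from the gas phase to a conductor-like polarizable continuum model of acetonitrile at B3LYP-D3(BJ)/def2-SVP, in electronic energy, raises the barrier, counted from the separated molecules, by 1.4 kcal/mol. Then, going from the gas phase to the SMD (solvation model based on density) continuum model of acetonitrile at B3LYP-D3(BJ)/def2-SVP, in electronic energy, moves the barrier, counted from the separated molecules, by 0.9 kcal/mol: the two values count as about the same.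

I turn to where the step leads. The step has a -51.8 kcal/mol reaction energy at ωB97M-V/def2-TZVP//B3LYP-D3(BJ)/def2-SVP in the gas phase, in electronic energy, between the minima at the two ends of the path. The path also has a -41.0 kcal/mol reaction energy at B3LYP-D3(BJ)/def2-SVP in the gas phase, in electronic energy, between the minima at the two ends of the path. The two sides have a -57.5 kcal/mol reaction energy at ωB97M-V/def2-TZVP//B3LYP-D3(BJ)/def2-SVP in the gas phase, in electronic energy, between the separate, relaxed molecules of the two sides. The blind forecast of -40.0 kcal/mol for the reaction energy in electronic energy between the separate, relaxed molecules of the two sides at ωB97M-V/def2-TZVP//B3LYP-D3(BJ)/def2-SVP in the gas phase came out 17.5 kcal/mol too high.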